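In `C[N+:6](=[CH2:9])[C-:3](C(F)(F)F)[C:2](C)=[O:8]>>C[N:6]1[CH2:9][O:8][C:2](C)=[C:3]1C(F)(F)F`, the bond to be made is C9-O8, and no pair of bonded atoms is separated. As drawn, from left to right, this step is a ring closure of an acyl azomethine ylide to a 4-oxazoline.

The ylide `C[N+:6](=[CH2:9])[C-:3](C(F)(F)F)[C:2](C)=[O:8]` is an open chain. N6 carries a formal positive charge and C3 a formal negative charge, and a single bond joins these two atoms. Beyond C3, N6 bears a methyl group and is double-bonded to C9, a methylene end with two hydrogens. Beside N6, C3 bears a trifluoromethyl group and is singly bonded to C2. C2 is the carbonyl carbon of an acetyl group: it carries a methyl group and is double-bonded to O8. The product `C[N:6]1[CH2:9][O:8][C:2](C)=[C:3]1C(F)(F)F` is a neutral ring of five atoms: one nitrogen, one oxygen and three carbons, with no formal charge left on N6 or C3. The new bond joins the methylene end to the carbonyl oxygen. N6-C9 drops to a single bond, C2-O8 drops to a single bond, and C3-C2 rises to a double bond. On the product side, O8 is bonded to two carbons, C2 and C9, and N6 to three, its methyl carbon, C3 and C9.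

The energies are electronic, in the gas phase; a reaction energy is the difference between the reactant and the product, each at its lowest located minimum; the geometries come from B3LYP-D3(BJ)/def2-SVP and stay the same at both levels. The reaction energy of this step is -11.5 kcal/mol at B3LYP/def2-SVP, -10.7 kcal/mol at B3LYP-D3(BJ)/def2-SVP, a shift of +0.8 kcal/mol. Among the 55 steps counted for this class, the shift has its median at +1.0 kcal/mol; +0.4 kcal/mol to +1.7 kcal/mol holds eight of ten; this step is among those counted and lies inside that span. On a further step of the class, the reaction energy at B3LYP-D3(BJ)/def2-SVP is estimated as the one at B3LYP/def2-SVP plus 1.0 kcal/mol, usually to within 0.7 kcal/mol, that span's farthest reach from its median; what the margin covers is the shift's spread among the counted steps, not the error of either level; 0.7 kcal/mol of margin on a median of 1.0 kcal/mol is more than half: what carries to a further step is the direction of the shift more than its size. Applied to this step, the rule turns -11.5 kcal/mol into -10.5 kcal/mol (plus 1.0 kcal/mol); the value computed at B3LYP-D3(BJ)/def2-SVP is -10.7 kcal/mol; the difference, 0.2 kcal/mol, is inside the margin; taken over unchanged, the value at B3LYP/def2-SVP would lie 0.8 kcal/mol from the one at B3LYP-D3(BJ)/def2-SVP.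

How often such an estimate holds was counted on some computed cases of the class; for further cases it may hold less often.

This step's reaction energy is better taken from ωB97M-V/def2-TZVP, which on the same geometries gives -17.7 kcal/mol.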